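`N=[C:7]=[CH2:5].C/N=[CH:4]\[CH3:8]`

Take the ring of six reacting atoms at the saddle point of this step, which runs C5, H8, C8, C4, H4, C7 and back to C5 in the reaction `N=[C:7]=[CH2:5].C/N=[CH:4]\[CH3:8]>>[H]/N=[CH:7]\[CH3:5].CN=[C:4]=[CH2:8]`. In this step two carbon-hydrogen bonds form, two carbon-hydrogen bonds break, a carbon-carbon single bond becomes a double bond and a carbon-carbon double bond becomes a single bond; the steps of its class, steps that start from two molecules, taken from a public data set and computed anew, all share this pattern of bonds between the same elements. The class takes in which changing bonds share an atom and leaves out all else in a structure; in size the members go up to 10 non-hydrogen atoms.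

What are the two molecules you start from? On the left stands a ketenimine with three non-hydrogen atoms: its central carbon C7 has one double bond to a nitrogen bearing a single hydrogen and another to the methylene carbon C5, which carries two hydrogens. Its partner is an imine with four non-hydrogen atoms: C4 bears H4, has a double bond to a nitrogen with a methyl group, and is joined to the methyl carbon C8, which carries three hydrogens, H8 among them.

Which bonds are lost? In the imine, C8-H8 breaks and C4-H4 breaks. Which bonds are new? On the ketenimine, C5-H8 forms at the methylene end and C7-H4 forms at the central carbon. And the carbon skeletons? C8-C4 rises to a double bond, and C5-C7 drops to a single bond. What do you have on the right? One product is an imine in which C7 now bears the former H4 and C5 is a methyl carbon; the other is a ketenimine with a methyl group on nitrogen, C4 as its central carbon and C8 as its methylene end.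

The two barriers told here count from the separated molecules; in this class two molecules meet at the saddle point; all at B3LYP-D3(BJ)/def2-SVP, geometries and harmonic frequencies too, as ideal gases at 298.15 K and 1 atm each. To the electronic barrier are added the changes in zero-point energy and thermal enthalpy and the entropy term, which is minus the temperature times the change in entropy. In electronic energy the barrier is 57.7 kcal/mol, in free energy 66.3 kcal/mol: this step's correction comes to +8.6 kcal/mol. Taken alone the entropy term amounts to +13.0 kcal/mol; joining two freely moving molecules into one unit at the saddle point trades translation and rotation for vibration. Counted over 74 of the class's steps, the correction has a median of +8.1 kcal/mol; the middle four fifths reach from +7.2 kcal/mol to +9.0 kcal/mol; the step told here lies inside that range. The rule to carry over: electronic barrier plus 8.1 kcal/mol gives the barrier in free energy, within 0.9 kcal/mol for at least four in five counted steps. This step's own sum, 65.8 kcal/mol, misses the computed 66.3 kcal/mol by 0.5 kcal/mol: inside the margin. On the same geometries the more reliable ωB97M-V/def2-TZVP gives this step an electronic barrier of 67.9 kcal/mol.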